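Student: In `N[C:2](=[O:4])[CH:1](O)[CH3:3]>>N[C:2]1([CH3:3])[O:4][CH:1]1O`, which bonds change, and how high is the barrier?

Tutor: Read the drawn reactant `N[C:2](=[O:4])[CH:1](O)[CH3:3]` before anything else. C1 carries a hydroxyl group, one hydrogen and the methyl carbon C3. Its neighbour C2 carries an amino group and is drawn with a double bond to O4. In the product `N[C:2]1([CH3:3])[O:4][CH:1]1O` the methyl carbon sits on C2, and C1, C2 and O4 make a ring of three atoms. Set side by side, the two drawings name the changes. C1-C3 breaks. C3-C2 forms. C1-O4 forms and closes the ring. C2-O4 drops to a single bond.

What would one expect from the structures alone? The forecaster reasoned that a strong carbon-carbon single bond would have to be loosened. It reasoned that the interplay of amino group and carbonyl group would be given up and a small ring built. A neutral methyl shift should have no cationic driving force. The forecaster thought that the lone pairs on the hydroxyl and amino groups could help somewhat, but it expected a very costly step all the same. The forecaster judged the step strongly uphill and concluded that the saddle point should look like the product side. It expected C1-C3 to be largely broken there, helped by the oxygen lone pair next to C1. The new C3-C2 bond should be the shorter of the two but short of a full bond. The forecaster concluded that the breaking of C1-C3 would be further along than the forming of C3-C2.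

The RGD1 data set reports no path followed from this saddle point at a DFT level; it assigned the saddle point to this reaction with a trained classifier. The saddle point and the energies are the set's: electronic energies at B3LYP-D3/TZVP in the gas phase, each side as the set optimised it. Ours, at B3LYP-D3(BJ)/def2-SVP on the set's geometries, are the bond orders (Wiberg, IAO basis) and the IAO charges.

The reacting atoms form a ring of four atoms at the saddle point, and the optimised structure has lengths of 1.69 Å for C3-C2 and 2.31 Å for C1-O4 and 2.25 Å for C1-C3 at the transition state. For the migrating methyl's new bond, the forecast of 1.85 Å for C3-C2 was 0.16 Å too long. The forecast of 2.25 Å for C1-C3 was exactly right, which counts as a hit. How far has each bond come? By the bond orders, C1-C3 has made 81% of its change in bond order, and C3-C2 has made 70% of its change in bond order. On these two bonds, the blind forecast that C1-C3 would be further along than C3-C2 at the transition state stays open: the calculation does not settle it. The ring closure is a separate matter: C1-O4 has made 20% of its change in bond order at the transition state, and C3-C2 is further along than C1-O4 at the transition state.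

Now the energies. The calculation finds an 89.5 kcal/mol barrier above the reactant. Regarding that height, the blind forecast of 92.0 kcal/mol for the barrier was 2.5 kcal/mol too high. Comparing the two sides yields a reaction energy that comes to 35.5 kcal/mol. For the way back there is a 54.0 kcal/mol reverse barrier above the product.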